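`C=[C:1](C)[NH:3][CH2:7][N:5](C)C`

C1 carries a methyl group and a double bond to a terminal methylene carbon, N3 bears one hydrogen, C7 is a methylene carbon between N3 and N5, and N5 carries two methyl groups: `C=[C:1](C)[NH:3][CH2:7][N:5](C)C>>[NH:3]=[CH2:7].C=[C:1](C)[N:5](C)C`. In this step, as in every member of its class, a carbon-nitrogen bond forms, two carbon-nitrogen bonds break and a carbon-nitrogen single bond becomes a double bond; the members are steps that start from one molecule, all from a public data set and recomputed here. In the steps of one class the same bonds change and the same ones share an atom; the members have at most 10 non-hydrogen atoms. The reactant is one open-chain molecule, and its chain of reacting atoms runs C1, N3, C7, N5. N3 is a secondary amine nitrogen and N5 a tertiary one, and both sit on C7, so the drawing holds two amine nitrogens on one carbon. N3 sits directly on the alkene carbon C1, so that end of the molecule is an enamine. The new bond N5-C1 forms between the tertiary nitrogen and the alkene carbon. C1-N3 breaks, and N5-C7 breaks. C7-N3 rises to a double bond. At the saddle point the reacting atoms C1, N3, C7 and N5 form a ring of four atoms. Two molecules result. One is `[NH:3]=[CH2:7]`, an imine with its new double bond between C7 and N3. The other is `C=[C:1](C)[N:5](C)C`, a tertiary enamine in which C1 now bears N5. Both barriers count from the minimum at the reactant end of the path, at B3LYP-D3(BJ)/def2-SVP in the gas phase, with geometries and harmonic frequencies of that level; in this class one molecule passes through the saddle point. The energy that vibrations keep at absolute zero, the zero-point energy, differs between starting point and saddle point: that difference is added to the electronic barrier. This step's barrier: 77.5 kcal/mol in electronic energy, 75.7 kcal/mol with zero-point energy; the correction is -1.8 kcal/mol. 156 of this class's steps give a median correction of -2.5 kcal/mol; their middle four fifths span -3.6 kcal/mol to -1.6 kcal/mol; the step told here lies inside that range. With only the electronic barrier of a further step in hand: take off 2.5 kcal/mol, keep 1.1 kcal/mol as margin; at least four of five counted steps lay inside. The rule's answer for this step is 75.0 kcal/mol, the calculated barrier 75.7 kcal/mol; they part by 0.7 kcal/mol: inside the margin.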